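The forecaster had the two drawn structures, the list of bonds that change, and the method and medium of the calculation to come. No energy, no distance and no bond order was in view. The starting material is `C[O:6][CH:2](N)C[N:7]=[CH2:3]`, an open chain in which C2 bears an amino group and the methoxy oxygen O6, and is linked through one methylene group to the imine nitrogen N7. The outcome is `C[O:6][CH2:3][N:7]1C[CH:2]1N`, in which N7 sits in a three-membered ring and the methoxy group hangs on C3.

Which bonds have to move? C2-N7 forms and closes the small ring. C3-O6 forms, and C2-O6 breaks, so the methoxy group passes from one carbon to the other. C3-N7 drops to a single bond. The reacting atoms C2, O6, C3 and N7 make up a ring of four atoms at the saddle point.

How high would the climb be? The forecaster reasoned that the amino group on C2 should help, since its lone pair could support C2 as the oxygen departs. The forecaster argued that the four-membered arrangement would align the orbitals poorly for a displacement at C2. It reasoned further that the small ring of the product would make the step costly, and that the absence of a solvent would leave any separated charge unsupported. A high barrier was therefore expected.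

Where on the path would the saddle point lie? The forecaster thought that the cost of the ring should build up only as the ring closes. It reasoned that the saddle point should therefore look like the product. C2-N7 was expected to be largely made there, and C2-O6 was expected to be stretched far past a normal single bond.

What does the geometry of the calculation look like? The starting minimum has C2-O6 at 1.43 Å at the reactant end of the path. The saddle point shows C2-N7 at 2.34 Å and C3-O6 at 1.56 Å and C2-O6 at 2.34 Å at the transition state. For reference, the other end of the path has C2-N7 at 1.46 Å at the product end of the path and C3-O6 at 1.39 Å.

How far has each bond come? One convention is needed here: the bond orders are of Wiberg's kind, in the IAO basis and the charges are IAO charges, at B3LYP-D3(BJ)/def2-SVP. By that count C2-O6 stands at 80% of its change in bond order at the transition state, and C3-O6 stands at 73% of its change in bond order. For the ring-closing bond, C2-N7 stands at 15% of its change in bond order. The imine bond carries a bond order of 1.28 for C3-N7. As for the sequence, along the path C2-O6 changes before C2-N7, and along the path C3-O6 changes before C2-N7. In shape, along the path the bonds change in one stage. The calculation gives a synchronicity of 0.64 at the transition state, and on average the three forming and breaking bonds stand at 56% of their change in bond order at the transition state.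

Where does the charge go? The calculation gives N7 with a charge of -0.25 e at the reactant end of the path and N7 with a charge of -0.57 e at the transition state. At the carbon that the oxygen leaves, it gives C2 with a charge of 0.19 e at the reactant end of the path and C2 with a charge of 0.14 e at the transition state.

Now the energies, under one convention: what follows is electronic energy at ωB97M-V/def2-TZVP on geometries from B3LYP-D3(BJ)/def2-SVP in the gas phase wherever nothing else is named, with each barrier counted from the minimum at the reactant end of the path. The calculation gives a barrier of 51.9 kcal/mol in electronic energy above the minimum at the reactant end of the path at ωB97M-V/def2-TZVP//B3LYP-D3(BJ)/def2-SVP in the gas phase. Across the whole step it gives a reaction energy of 11.3 kcal/mol in electronic energy between the minima at the two ends of the path at ωB97M-V/def2-TZVP//B3LYP-D3(BJ)/def2-SVP in the gas phase.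

The verdicts come item by item. On the height of the climb: the blind forecast of 38.0 kcal/mol for the barrier in electronic energy above the minimum at the reactant end of the path at ωB97M-V/def2-TZVP//B3LYP-D3(BJ)/def2-SVP in the gas phase came out 13.9 kcal/mol too low. On the ring-closing distance: the blind forecast of 1.95 Å for C2-N7 at the transition state came out 0.39 Å too short. On the departing oxygen: the forecast of 2.05 Å for C2-O6 came out 0.29 Å too short. On the place of the saddle point along the path: the blind forecast that the transition state would be late does not hold: this is a central transition state.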